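`[N-:1]=[N+:3]=[O:5].COC(=O)O[CH:8]=[C:4](C)C>>COC(=O)O[C@H:8]1[O:5][N:3]=[N:1][C:4]1(C)C`

`[N-:1]=[N+:3]=[O:5].COC(OC)[CH:8]=[C:4](C)C>>COC(OC)[C@H:8]1[O:5][N:3]=[N:1][C:4]1(C)C`

One class holds both reactions shown: taken from left to right as drawn, either one is a 1,3-dipolar cycloaddition of nitrous oxide to an alkene.

One change separates the two structures: the group on C8. The methoxycarbonyloxy member has a methoxycarbonyloxy group there, and the dimethoxymethyl member has a dimethoxymethyl group. Left-hand side, both reactions: nitrous oxide, the chain N1, N3, O5 with a negative formal charge on N1 and a positive one on N3, plus an alkene with the double bond C8-C4. C4 carries two methyl groups; C8 carries one hydrogen and the varied group. Right-hand side, both reactions: one molecule, with a ring of five atoms running C8, O5, N3, N1, C4 and back to C8, and no formal charges. New bonds: O5-C8 and N1-C4. C8-C4 drops to a single bond, and O5-N3 drops to a single bond. Where the group sits: directly on C8, an atom whose bonds change, on both sides. In the methoxycarbonyloxy member an oxygen of the group is the atom bonded to C8, and on the right C8 holds both O5 and that oxygen, which links on to the carbonyl carbon. In the dimethoxymethyl member the group's central carbon is bonded to C8, and that carbon bears the two methoxy groups.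

Both reaction energies are defined alike: the difference between the separate, relaxed molecules of the two sides, with the left-hand side subtracted; the reaction energies compared are electronic ones, for the gas phase; the structures of reactants and products were optimised once, at B3LYP-D3(BJ)/def2-SVP, and both levels use them; which member has the lower, that is the more negative, reaction energy is said only for differences above 1.0 kcal/mol.

The reaction energies at M06-2X/def2-TZVP are -14.4 kcal/mol (the methoxycarbonyloxy member) and -13.6 kcal/mol (the dimethoxymethyl member); with a difference of 0.8 kcal/mol no lower member is named.

At ωB97M-V/def2-TZVP the reaction energy of the methoxycarbonyloxy member is -17.4 kcal/mol and that of the dimethoxymethyl member -16.0 kcal/mol; the two differ by 1.4 kcal/mol, with the methoxycarbonyloxy member the lower.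

The difference, the dimethoxymethyl member's reaction energy less the methoxycarbonyloxy member's, is what a formal exchange would cost or give: the dimethoxymethyl member's reaction forwards together with the methoxycarbonyloxy member's backwards.

Putting ωB97M-V/def2-TZVP in place of M06-2X/def2-TZVP shifts the methoxycarbonyloxy member's reaction energy by -3.0 kcal/mol and the dimethoxymethyl member's by -2.4 kcal/mol; the difference between the two changes by 0.6 kcal/mol, from +0.8 kcal/mol to +1.4 kcal/mol.

For 245 counted pairs from 216 reactions of the class, one reaction energy shifts by 2.2 kcal/mol and a pair's difference by 0.2 kcal/mol (median sizes); in eight pairs out of ten the difference changes by 0.5 kcal/mol at most; a lower member is named at M06-2X/def2-TZVP in 173 pairs; at ωB97M-V/def2-TZVP that member stays lower in 167, gives way in none, and the call is too close in 6; this pair is one of the pairs counted for the class.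

If a pair is a new one of this class, estimate the difference at ωB97M-V/def2-TZVP by the one at M06-2X/def2-TZVP; eight times out of ten the two lie within 0.5 kcal/mol; in 167 of the 173 ranked pairs the lower member stays the same; one reaction energy alone shifts by 2.2 kcal/mol in the median, at least double the 0.2 kcal/mol of a difference; agreement between the two settings is counted; the accuracy of either level is a separate matter.

This pair's own difference changes by 0.6 kcal/mol between the two settings, outside the rule's 0.5 kcal/mol; no ranking can be given at M06-2X/def2-TZVP; at ωB97M-V/def2-TZVP the methoxycarbonyloxy member is the lower.

How often such an estimate holds was counted on some computed cases of the class; for further cases it may hold less often.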